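`C[C@@H:9]1[CH:1]=[CH:5][S:7]1>>C/[CH:9]=[CH:1]/[CH:5]=[S:7]`

`Brc1ccc([C@@H:9]2[CH:1]=[CH:5][S:7]2)cc1>>Brc1ccc(/[CH:9]=[CH:1]/[CH:5]=[S:7])cc1`

Each of the two reactions drawn here, read from left to right, is a four-electron ring opening of a 2H-thiete.

The single change between the two structures is the group on C9: the methyl member carries a methyl group there, the 4-bromophenyl member a 4-bromophenyl group. Each reactant is a four-membered ring of one sulfur atom and three carbon atoms, with one double bond in the ring. Around the ring, S7 is bonded to C5, C5 is double-bonded to C1, C1 is bonded to C9, and C9 is bonded back to S7. C9 is the saturated ring carbon, a stereocentre bearing one hydrogen and the varied group. The same bonds change in both members. S7-C9 breaks, and the ring opens there. C5-C1 drops to a single bond. S7-C5 rises to a double bond, and C1-C9 rises to a double bond. The varied group sits directly on C9, one end of the breaking bond. In the 4-bromophenyl member, the bromine stands para to the phenyl carbon attached to C9. The products are open-chain thioaldehydes: S7 is the terminal sulfur on C5, and the double bond between C1 and C9 is drawn trans, with the varied group on C9.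

No structure is optimised anew for either level: the geometries are those of B3LYP-D3(BJ)/def2-SVP; two barriers that lie 1.0 kcal/mol or less apart count as too close to call; the two barriers have one kind of zero: the reactant at its lowest located minimum; the barriers are told in electronic energy, in the gas phase. For the methyl member the barrier at B3LYP/def2-SVP is 20.5 kcal/mol, for the 4-bromophenyl member it is 13.9 kcal/mol, a gap of 6.6 kcal/mol with the 4-bromophenyl member as the lower. At B3LYP-D3(BJ)/def2-SVP one finds a barrier of 20.8 kcal/mol for the methyl member and of 14.5 kcal/mol for the 4-bromophenyl member; the gap is 6.3 kcal/mol, and the lower barrier is the 4-bromophenyl member's. From B3LYP/def2-SVP to B3LYP-D3(BJ)/def2-SVP the methyl member's barrier moves by +0.3 kcal/mol and the 4-bromophenyl member's by +0.6 kcal/mol; the gap, the 4-bromophenyl member's barrier less the methyl member's, goes from -6.6 kcal/mol to -6.3 kcal/mol: a move of 0.3 kcal/mol. Across 54 counted pairs of 45 reactions in this class, barriers move by 0.5 kcal/mol in the median, gaps by 0.2 kcal/mol, each taken without its sign; in eight of ten pairs the gap moves by 0.6 kcal/mol at most; 38 of the pairs have a gap that is called at B3LYP/def2-SVP: at B3LYP-D3(BJ)/def2-SVP the order is kept in 37 of these, turned round in none and too close to call in 1; the count holds this pair too. With a further pair of the class in view, what the gap is at B3LYP/def2-SVP serves as the estimate at B3LYP-D3(BJ)/def2-SVP, and 0.6 kcal/mol is what eight of ten keep within; the barriers themselves move at least twice as far: 0.5 kcal/mol in the median against 0.2 kcal/mol; what is counted is how the change of level carries through a pair, not the error of either level. This pair's gap moves by 0.3 kcal/mol, within the 0.6 kcal/mol that eight of ten keep; the 4-bromophenyl member has the lower barrier at B3LYP/def2-SVP and at B3LYP-D3(BJ)/def2-SVP alike: the order holds.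

How often such an estimate holds was counted on some computed cases of the class; for further cases it may hold less often.

With the geometries unchanged, a better level, ωB97M-V/def2-TZVP, gives barriers of 26.5 kcal/mol for the methyl member and 22.3 kcal/mol for the 4-bromophenyl member.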